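The bonds to be made and broken are read from the reaction as drawn, `[H]/[N:9]=[C:3](\C=C)[CH:6](O)[C:7](=O)O>>C=C/[C:3]([NH:9][C:7](=O)O)=[CH:6]\O`: C7-N9 forms and C6-C7 breaks. C7 is the carbon of the acid group, with its doubly bonded oxygen and its hydroxyl group; in the reactant this group hangs on C6, and in the product it stands on N9. The neighbouring bonds change as well: C3-N9 drops to a single bond, and C6-C3 rises to a double bond. C3 keeps its vinyl group throughout, C6 keeps its hydroxyl group and its hydrogen, and N9 keeps its hydrogen. At the saddle point the reacting atoms C3, C6, C7 and N9 form a ring of four atoms.

The saddle point and the minima on both sides were optimised at B3LYP-D3(BJ)/def2-SVP in the gas phase; M06-2X/def2-TZVP and ωB97M-V/def2-TZVP are single points on those geometries. What does each of these two levels do to the barrier of this one saddle point? How high is that barrier at each of the three levels? And what reaction energy belongs to the step at each of them?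

Throughout, energies are given in electronic energy at B3LYP-D3(BJ)/def2-SVP in the gas phase, unless something else is named, and a barrier is counted from the minimum at the reactant end of the path. The shifts come before the barriers, beginning with the first of the two single points. For this step, going from B3LYP-D3(BJ)/def2-SVP to M06-2X/def2-TZVP//B3LYP-D3(BJ)/def2-SVP, in electronic energy in the gas phase, raises the barrier, counted from the minimum at the reactant end of the path, by 1.8 kcal/mol. For the same step and the second single point, going from B3LYP-D3(BJ)/def2-SVP to ωB97M-V/def2-TZVP//B3LYP-D3(BJ)/def2-SVP, in electronic energy in the gas phase, raises the barrier, counted from the minimum at the reactant end of the path, by 1.8 kcal/mol.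

With both shifts in hand, the height of the barrier over the ring of four atoms is the next question. With the saddle point and the minima on both sides kept as optimised at B3LYP-D3(BJ)/def2-SVP, the barrier in electronic energy above the minimum at the reactant end of the path in the gas phase comes to 46.8 kcal/mol at B3LYP-D3(BJ)/def2-SVP, 48.6 kcal/mol at M06-2X/def2-TZVP and 48.7 kcal/mol at ωB97M-V/def2-TZVP.

Now the other end of the path: the product, with C7-N9 in place and C6-C3 as a double bond. How does this minimum stand against the reactant at each of the three levels? The step has a reaction energy of -16.3 kcal/mol in electronic energy between the minima at the two ends of the path at B3LYP-D3(BJ)/def2-SVP in the gas phase. The first single point gives a reaction energy of -13.9 kcal/mol in electronic energy between the minima at the two ends of the path at M06-2X/def2-TZVP//B3LYP-D3(BJ)/def2-SVP in the gas phase. The second single point gives a reaction energy of -11.6 kcal/mol in electronic energy between the minima at the two ends of the path at ωB97M-V/def2-TZVP//B3LYP-D3(BJ)/def2-SVP in the gas phase.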